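`C[CH:6]=[C:3]=O.FC(F)C[CH:7]=[O:4]>>C[C@@H:6]1[C:3](=O)[O:4][C@H:7]1CC(F)F`

`O=[C:3]=[CH:6]Br.FC(F)C[CH:7]=[O:4]>>O=[C:3]1[C@@H:6](Br)[C@H:7](CC(F)F)[O:4]1`

Read from left to right, both reactions drawn here are of one class: each is a [2+2] cycloaddition of a ketene with a carbonyl compound to a beta-lactone.

The methyl member and the bromo member differ in one group, the one on C6: a methyl group in the methyl member, a bromine atom in the bromo member. In each, the ketene is a chain of three atoms, with C6 double-bonded to C3 and C3 double-bonded to an oxygen that stays out of the bond changes. C6 also carries one hydrogen. The partner is the same aldehyde in both: C7 bears one hydrogen, is double-bonded to O4, and carries a methylene that leads on to a difluoromethyl group. Two bonds form in both reactions: C6-C7 joins the end carbon of the ketene to the aldehyde carbon, and C3-O4 joins the central ketene carbon to the aldehyde oxygen. C6-C3 drops to a single bond, and C7-O4 drops to a single bond. The changed group sits directly on C6, an atom that gains a bond, and it stays there in the product. Each product is a beta-lactone: a four-membered ring of three carbons and one oxygen, with a carbonyl group in the ring. One ring carbon bears the methyl group or the bromine atom, and its neighbour bears the difluoroethyl side chain.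

A gap is called only where it is larger than 1.0 kcal/mol; for either member a barrier is the height above the separated molecules; the geometries come from B3LYP-D3(BJ)/def2-SVP for both levels; all barriers here are electronic energies in the gas phase. At M06-2X/def2-TZVP the calculation gives 23.5 kcal/mol for the methyl member and 21.4 kcal/mol for the bromo member; between the two lies a gap of 2.1 kcal/mol, the bromo member being the lower. At ωB97M-V/def2-TZVP the barrier is 22.2 kcal/mol for the methyl member and 20.3 kcal/mol for the bromo member; the bromo member's is the lower by 1.9 kcal/mol. Between M06-2X/def2-TZVP and ωB97M-V/def2-TZVP the two barriers move by -1.3 kcal/mol (the methyl member) and -1.1 kcal/mol (the bromo member); taken as the bromo member's barrier less the methyl member's, the gap is -2.1 kcal/mol at M06-2X/def2-TZVP and -1.9 kcal/mol at ωB97M-V/def2-TZVP, a move of 0.2 kcal/mol. Taking the counted pairs of the class together, 461 pairs of 357 reactions, the sizes of the moves have these medians: 1.0 kcal/mol for a barrier, 0.2 kcal/mol for a gap; for eight of ten gaps the move is 0.6 kcal/mol or less; 335 of the pairs have a gap that is called at M06-2X/def2-TZVP: at ωB97M-V/def2-TZVP the order is kept in 322 of these, turned round in none and too close to call in 13; this pair is one of those counted. When a further pair of the class is taken up, the gap at M06-2X/def2-TZVP carries over to ωB97M-V/def2-TZVP as it is, within 0.6 kcal/mol in eight cases of ten; a barrier by itself moves by 1.0 kcal/mol in the median, at least twice as far as a gap (0.2 kcal/mol); how true either level is lies outside these numbers. This pair's own move of the gap, 0.2 kcal/mol, lies within the 0.6 kcal/mol that covers eight cases of ten; the bromo member has the lower barrier at M06-2X/def2-TZVP and at ωB97M-V/def2-TZVP alike: the order holds.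

How often such an estimate holds was counted on some computed cases of the class; for further cases it may hold less often.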